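`[CH:2]#[N+:1][S-:6].CO[C@H](C)[CH:7]=[O:5]`

We have two bonds to make, C2-C7 and S6-O5, and the drawing shows none that breaks outright, in the step we write on the board as `[CH:2]#[N+:1][S-:6].CO[C@H](C)[CH:7]=[O:5]>>CO[C@H](C)[C@@H:7]1[CH:2]=[N:1][S:6][O:5]1`. The step drawn here, read from left to right, is a 1,3-dipolar cycloaddition of a nitrile sulfide to a carbonyl group. This way round is computed here as a rival to the other one; whether partners of these two kinds take it in an experiment is not said here.

Let us read the left side atom by atom. In `[CH:2]#[N+:1][S-:6]` the chain runs C2, N1, S6: C2 carries one hydrogen and is joined to N1 by a triple bond, N1 bears the formal plus charge, and S6 at the other end bears the formal minus charge. In `CO[C@H](C)[CH:7]=[O:5]` the carbonyl group is C7 and O5, and C7 carries one hydrogen and the stereocentre with its methoxy and methyl groups. The partners join at both ends of the chain: C2 to C7, and S6 to O5. The product `CO[C@H](C)[C@@H:7]1[CH:2]=[N:1][S:6][O:5]1` holds a five-membered ring. Going round it we pass C7, C2, N1, S6 and O5, and then C7 again. Both formal charges are gone there. C7-O5, drawn double on the left, drops to a single bond. C2-N1 is drawn triple on the left and double on the right. C7 is a new stereocentre in the product.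

For the energies, unless something else is named, an energy here is an electronic energy at B3LYP-D3(BJ)/def2-SVP in the gas phase, and a barrier is counted from the complex of the two partners. For the bonds, charges are IAO charges and bond orders are Wiberg bond orders in the IAO basis.

We trace the path from the reactant end with our eyes on C2-C7 and S6-O5, and at 3% of the stretch of the path in which the bonds change the electronic energy at B3LYP-D3(BJ)/def2-SVP in the gas phase is 7.5 kcal/mol above the complex of the two partners, with C2-C7 at 2.55 Å (bond order 0.06), S6-O5 at 2.84 Å (0.05).

Where does the transition state lie? The transition state lies at 42% of the stretch of the path in which the bonds change. How far have the bond changes come at that point? Judged by how far the bond changes have come at the transition state, 37% on average (under 40% early, over 60% late), the transition state is early; the per cent of the stretch says where it lies on the way, which is another measure. How high is the climb to it? In the calculation the climb comes out as a barrier of 16.4 kcal/mol in electronic energy above the complex of the two partners at B3LYP-D3(BJ)/def2-SVP in the gas phase. Beside it stands a barrier of 19.5 kcal/mol in electronic energy above the complex of the two partners at ωB97M-V/def2-TZVP//B3LYP-D3(BJ)/def2-SVP in the gas phase. The path runs in one stage.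

Beyond the transition state, what do C2-C7 and S6-O5 look like? At 50% of the stretch of the path in which the bonds change the electronic energy at B3LYP-D3(BJ)/def2-SVP in the gas phase is 15.1 kcal/mol above the complex of the two partners, with C2-C7 at 1.81 Å (bond order 0.60), S6-O5 at 2.51 Å (0.35). At 50% of that stretch the path is not yet at its end: the energy there lies 28.3 kcal/mol above the minimum at the product end of the path. The calculation finishes with a reaction energy of -13.2 kcal/mol in electronic energy between the minima at the two ends of the path at B3LYP-D3(BJ)/def2-SVP in the gas phase. This step's reaction energy is better taken from ωB97M-V/def2-TZVP, which on the same geometries gives -25.0 kcal/mol.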